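I start with the structure, `C=C([CH:4]=[O:10])[CH:8]([OH:5])[CH2:11][CH3:1]`. C4 is an aldehyde carbon, double-bonded to O10. It hangs on the substituted carbon of a terminal alkene. The same alkene carbon carries C8. C8 bears the hydroxyl group, O5 with H5, and an ethyl chain, C11 then C1. H1 is one of the hydrogens on the methyl end C1.

Now the products, `C=C([CH2:4][OH:10])[CH:8]=[O:5]` and `[CH2:1]=[CH2:11]`. Ethene leaves, made of C1 and C11. What must happen for that? C11-C8 breaks. C1-H1 breaks. C11-C1 rises to a double bond. H1 needs a new home, and C4-H1 forms. The hydroxyl hydrogen moves too. O5-H5 breaks and O10-H5 forms. C8-O5 rises to a double bond, and C4-O10 drops to a single bond. I note the swap: the old aldehyde carbon ends as a carbinol carbon, the old carbinol carbon ends as an aldehyde.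

I count it up. Three bonds break, two bonds form, all in the same step. At the saddle point the reacting atoms form a ring of eight atoms.

The saddle point and the minima on both sides were optimised at B3LYP-D3(BJ)/def2-SVP. Every other level is a single point on those geometries. I need a convention for energies here: what follows is electronic energy at B3LYP-D3(BJ)/def2-SVP in the gas phase wherever nothing else is named, with each barrier counted from the minimum at the reactant end of the path.

My questions are these. What does the dispersion term do to this barrier? What does a change of level do to it? How high is the barrier at each level?

I take the dispersion term as my opening item: at B3LYP-D3(BJ)/def2-SVP, in electronic energy, the D3(BJ) dispersion term moves the barrier, counted from the minimum at the reactant end of the path, by 0.7 kcal/mol, which counts as about the same.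

Next I turn to the other level: set against B3LYP-D3(BJ)/def2-SVP, ωB97M-V/def2-TZVP//B3LYP-D3(BJ)/def2-SVP raises the barrier, counted from the minimum at the reactant end of the path, by 10.3 kcal/mol, both in electronic energy in the gas phase.

Now the barriers themselves, for this one saddle point: the barrier in electronic energy above the minimum at the reactant end of the path in the gas phase, always with the saddle point and the minima on both sides as optimised at B3LYP-D3(BJ)/def2-SVP, comes to 72.9 kcal/mol at B3LYP-D3(BJ)/def2-SVP, 73.6 kcal/mol at B3LYP/def2-SVP and 83.2 kcal/mol at ωB97M-V/def2-TZVP.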